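`[CH:7]#[N+:2][S-:1].CC[C:9](C(C)(C)C)=[O:4]`

Note to self, groups at the reacting atoms as drawn: C7 carries one hydrogen, S1 carries nothing beyond N2, and C9 carries an ethyl group and a tert-butyl group beside its double bond to O4. The reaction as drawn: `[CH:7]#[N+:2][S-:1].CC[C:9](C(C)(C)C)=[O:4]>>CC[C@:9]1(C(C)(C)C)[S:1][N:2]=[CH:7][O:4]1`. The step drawn here, read from left to right, is a 1,3-dipolar cycloaddition of a nitrile sulfide to a carbonyl group.

Partner one, `[CH:7]#[N+:2][S-:1]`, is a chain of three atoms: C7 is triple-bonded to N2, and N2 is singly bonded to S1, with a formal plus on N2 and a formal minus on S1. The hydrogen on C7 is the chain's only substituent. Partner two, `CC[C:9](C(C)(C)C)=[O:4]`, is a ketone. Its C9 has no hydrogen on it, and O4 is a terminal oxygen. The ethyl group joins C9 through its methylene carbon, and the tert-butyl group joins it through a quaternary carbon with three methyl groups on it. Neither alkyl group has a bond that changes.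

Now the bond changes. The ends of the chain, C7 and S1, each bond to one atom of the carbonyl group. C7-O4 forms, joining the chain's carbon end to the oxygen. S1-C9 forms, joining the chain's sulfur end to the carbonyl carbon. C7-N2 drops to a double bond, and O4-C9 drops to a single bond. The sulfur-nitrogen bond is drawn single on both sides.

The product, `CC[C@:9]1(C(C)(C)C)[S:1][N:2]=[CH:7][O:4]1`, is a neutral five-membered ring. C7 now bears O4 and its hydrogen, and C9 bears S1, O4, the ethyl group and the tert-butyl group: four different substituents, so C9 is a stereocentre, drawn here in one configuration.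

Geometries from B3LYP-D3(BJ)/def2-SVP; on them electronic energies in the gas phase, barriers from the separated molecules. At B3LYP-D3(BJ)/def2-SVP this step's barrier is 3.1 kcal/mol, at ωB97M-V/def2-TZVP 6.5 kcal/mol: a move by +3.4 kcal/mol. Of its class 35 steps are computed alike: for them that move has a median of +2.9 kcal/mol, and eight of ten lie between +2.0 kcal/mol and +3.9 kcal/mol: this step lies inside that span. In eight of ten or more of these steps the class's median, added to the barrier at B3LYP-D3(BJ)/def2-SVP, gave the barrier at ωB97M-V/def2-TZVP to within 1.0 kcal/mol: on a next step of the class computed alike allow for that much. For this step the sum is 6.0 kcal/mol and the barrier at ωB97M-V/def2-TZVP 6.5 kcal/mol: 0.5 kcal/mol apart, within the allowance; taken as it is, the barrier at B3LYP-D3(BJ)/def2-SVP misses that at ωB97M-V/def2-TZVP by 3.4 kcal/mol; this step is one of the 35 steps counted.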